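Here is the step on the board, `CS[c:3]1o[cH:1][cH:6][cH:4]1.CO/[CH:2]=[CH:8]/C#N>>CO[C@H:2]1[C@:3]2(SC)O[C@@H:1]([CH:6]=[CH:4]2)[C@@H:8]1C#N`, and we begin with the bonds to make: C3-C2 forms and C1-C8 forms. Nothing is drawn as breaking. C3-C4 drops to a single bond, C6-C1 drops to a single bond and C2-C8 drops to a single bond, while C4-C6 rises to a double bond.

As drawn, from left to right, this step is a Diels-Alder reaction.

Let us read the drawing once more. C3 carries the methylthio group, C2 the methoxy group and C8 the cyano group, and the ring oxygen ends up as a bridge between C3 and C1. The saddle point we are looking at is exo, and its reacting atoms form a ring of six atoms. We have the saddle point and the minima on both sides as optimised at B3LYP-D3(BJ)/def2-SVP, and every other level is a single point on those geometries. So we have questions to put to the calculation. How high is the barrier at each level? What does each move away from the geometry's own level do to it? And where do the products lie relative to the separate molecules?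

Unless something else is named, barriers are counted from the separated molecules and given in electronic energy, in the gas phase, at B3LYP-D3(BJ)/def2-SVP.

We take the moves away from that level one at a time, starting with the dispersion term: at B3LYP-D3(BJ)/def2-SVP, in electronic energy, the D3(BJ) dispersion term lowers the barrier, counted from the separated molecules, by 10.7 kcal/mol. Next we keep that term and change the basis set: set against B3LYP-D3(BJ)/def2-SVP, B3LYP-D3(BJ)/6-31G(d)//B3LYP-D3(BJ)/def2-SVP moves the barrier, counted from the separated molecules, by 0.1 kcal/mol: the two values count as about the same; both barriers are in electronic energy in the gas phase. Now we stay on that basis set and leave the dispersion term out: set against B3LYP-D3(BJ)/def2-SVP, B3LYP/6-31G(d)//B3LYP-D3(BJ)/def2-SVP raises the barrier, counted from the separated molecules, by 10.6 kcal/mol; both barriers are in electronic energy in the gas phase. Then we go back to the basis set we began with and take a different functional: set against B3LYP-D3(BJ)/def2-SVP, ωB97X-D/def2-SVP//B3LYP-D3(BJ)/def2-SVP raises the barrier, counted from the separated molecules, by 1.9 kcal/mol; both barriers are in electronic energy in the gas phase. Our last move changes both functional and basis set: set against B3LYP-D3(BJ)/def2-SVP, M06-2X/def2-TZVP//B3LYP-D3(BJ)/def2-SVP raises the barrier, counted from the separated molecules, by 4.2 kcal/mol; both barriers are in electronic energy in the gas phase.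

Now for the barriers themselves, in the same order. Our starting point on the board is a 22.1 kcal/mol barrier at B3LYP-D3(BJ)/def2-SVP in the gas phase, in electronic energy, above the separated molecules. Beneath it we write a 32.8 kcal/mol barrier at B3LYP/def2-SVP//B3LYP-D3(BJ)/def2-SVP in the gas phase, in electronic energy, above the separated molecules. The next line carries a 22.0 kcal/mol barrier at B3LYP-D3(BJ)/6-31G(d)//B3LYP-D3(BJ)/def2-SVP in the gas phase, in electronic energy, above the separated molecules. Then comes a 32.7 kcal/mol barrier at B3LYP/6-31G(d)//B3LYP-D3(BJ)/def2-SVP in the gas phase, in electronic energy, above the separated molecules. After that we note a 24.0 kcal/mol barrier at ωB97X-D/def2-SVP//B3LYP-D3(BJ)/def2-SVP in the gas phase, in electronic energy, above the separated molecules. The column closes with a 26.3 kcal/mol barrier at M06-2X/def2-TZVP//B3LYP-D3(BJ)/def2-SVP in the gas phase, in electronic energy, above the separated molecules.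

That leaves the two ends of the step, and we start a second column in the same order. At the top stands a -2.4 kcal/mol reaction energy at B3LYP-D3(BJ)/def2-SVP in the gas phase, in electronic energy, between the separate, relaxed molecules of the two sides. Beneath it we write a 7.5 kcal/mol reaction energy at B3LYP/def2-SVP//B3LYP-D3(BJ)/def2-SVP in the gas phase, in electronic energy, between the separate, relaxed molecules of the two sides. The next line carries a -3.9 kcal/mol reaction energy at B3LYP-D3(BJ)/6-31G(d)//B3LYP-D3(BJ)/def2-SVP in the gas phase, in electronic energy, between the separate, relaxed molecules of the two sides. Then comes a 6.1 kcal/mol reaction energy at B3LYP/6-31G(d)//B3LYP-D3(BJ)/def2-SVP in the gas phase, in electronic energy, between the separate, relaxed molecules of the two sides. After that we note a -7.8 kcal/mol reaction energy at ωB97X-D/def2-SVP//B3LYP-D3(BJ)/def2-SVP in the gas phase, in electronic energy, between the separate, relaxed molecules of the two sides. This column closes with a -3.5 kcal/mol reaction energy at M06-2X/def2-TZVP//B3LYP-D3(BJ)/def2-SVP in the gas phase, in electronic energy, between the separate, relaxed molecules of the two sides.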